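Each reactant, `C[C@H:6]([CH2:9][N+:5](C)(C)[O-:2])C(F)(F)F` and `CC(=O)[C@@H:6](C)[CH2:9][N+:5](C)(C)[O-:2]`, holds a nitrogen N5 with two methyl groups and a formal positive charge, and on it an oxygen O2 with a formal negative charge. N5 is bonded to the methylene carbon C9, and C9 to C6, which bears H6, a methyl group and one further group. That further group is the one difference: trifluoromethyl in the first reactant, acetyl in the second. The step moves H6 from C6 to O2: H6-C6 breaks, H6-O2 forms, C9-N5 breaks and C6-C9 rises to a double bond. The products are an alkene and `CN(C)O`. The varied group therefore stands directly on a reacting atom.

The forecaster reasoned that C6 would carry negative charge and developing double-bond character at the saddle point. The acetyl group should accept that charge through its carbonyl and should already conjugate with the forming double bond. The trifluoromethyl group would help through induction alone, with no carbonyl to spread the charge. The forecaster concluded that the acetyl member would have the lower barrier. The forecaster assumed that these effects would supply the gap between the two barriers.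

The level is ωB97M-V/def2-TZVP//B3LYP-D3(BJ)/def2-SVP in the gas phase and the energies are given in electronic energy, unless something else is named; a barrier is counted from the reactant at its lowest located minimum. The blind forecast that the acetyl member would have the lower barrier holds: the barrier in electronic energy above the reactant at its lowest located minimum at ωB97M-V/def2-TZVP//B3LYP-D3(BJ)/def2-SVP in the gas phase for the trifluoromethyl member, 23.5 kcal/mol, is higher than that for the acetyl member, 14.3 kcal/mol. On the size of the effect, the blind forecast of 6.0 kcal/mol for the gap by which the acetyl member would lie below the other, both barriers taken in electronic energy above the reactant at its lowest located minimum at ωB97M-V/def2-TZVP//B3LYP-D3(BJ)/def2-SVP in the gas phase, came out 3.2 kcal/mol too small. From one member to the other, the barrier in electronic energy above the reactant at its lowest located minimum at ωB97M-V/def2-TZVP//B3LYP-D3(BJ)/def2-SVP in the gas phase of the acetyl member lies 9.2 kcal/mol below that of the trifluoromethyl member.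

Turning to the transition states, the bond orders are of Wiberg's kind, in the IAO basis and the charges are IAO charges, at B3LYP-D3(BJ)/def2-SVP. The acetyl member passes through an s-cis transition state. The group stands on C6. The bonds to ask about next are H6-C6 and H6-O2. At the transition state of the trifluoromethyl member, H6-C6 and H6-O2 are about equally far along, and at the transition state of the acetyl member, H6-C6 and H6-O2 are about equally far along. C9-N5 sits one carbon away from the group. For this bond, H6-O2 is further along than C9-N5 at the transition state of the acetyl member, and at the transition state of the acetyl member, H6-C6 is further along than C9-N5. Over all three bonds, the mean share of their change in bond order that the three forming and breaking bonds have made at the transition state of the trifluoromethyl member, 51%, is larger than that at the transition state of the acetyl member, 42%. How evenly do the bonds change? The synchronicity at the transition state of the acetyl member, 0.70, is smaller than that at the transition state of the trifluoromethyl member, 0.93. For the position along the path, the transition state is central in both members. At the end of the step, the reaction energy in electronic energy between the separate, relaxed molecules of the two sides at ωB97M-V/def2-TZVP//B3LYP-D3(BJ)/def2-SVP in the gas phase for the trifluoromethyl member, 7.6 kcal/mol, is higher than that for the acetyl member, 5.1 kcal/mol.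

The charges on the reacting atoms come next. At the migrating hydrogen, the charge on H6 at the transition state of the trifluoromethyl member, 0.25 e, and that at the transition state of the acetyl member, 0.27 e, are about the same. At the carbon that bears the group, the charge on C6 at the transition state of the trifluoromethyl member, -0.22 e, is more positive than that at the transition state of the acetyl member, -0.25 e, and at its methylene neighbour, the charge on C9 at the transition state of the acetyl member, -0.15 e, is more positive than that at the transition state of the trifluoromethyl member, -0.19 e. The remaining atom is the nitrogen that departs with O2. The charge on N5 at the transition state of the trifluoromethyl member, 0.15 e, is more negative than that at the transition state of the acetyl member, 0.22 e. Does the barrier go with the charge on N5 at the transition state? In this pair the lower barrier in electronic energy above the reactant at its lowest located minimum at ωB97M-V/def2-TZVP//B3LYP-D3(BJ)/def2-SVP in the gas phase goes with the more positive charge on N5 at the transition state.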